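The diene `F[C:9]([CH:3]=[CH2:6])=[CH2:7]` carries a fluorine on C9, the inner carbon bonded to C3 and C7. Its two ends are the methylene carbons C6 and C7. The aldehyde `CN(C)C(=O)C[CH:4]=[O:1]` has a methylene next to C4, and that methylene bears the dimethylamide group.

What do these partners do? The reaction as drawn is `F[C:9]([CH:3]=[CH2:6])=[CH2:7].CN(C)C(=O)C[CH:4]=[O:1]>>CN(C)C(=O)C[C@@H:4]1[CH2:6][CH:3]=[C:9](F)[CH2:7][O:1]1`. C6-C4 and C7-O1 form as new bonds. C6-C3, C9-C7 and C4-O1 each drop to a single bond, and C3-C9 rises to a double bond. As drawn, from left to right, this step is a hetero-Diels-Alder reaction of a diene with a heterodienophile.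

What could be expected from the structures alone? The fluorine on C9 should bring no large acceleration. The forecaster reasoned that the amide carbonyl would offer little conjugative pull across the methylene. The forecaster judged the aldehyde a sluggish partner. The forecaster mistakenly took the oxygen to stay unpolarised with no catalyst present, though the carbonyl bond is already polar and an acid catalyst would only polarise it further. For the overall energy, the forecaster reasoned that two pi bonds would become two sigma bonds. One of these would be a strong carbon-oxygen single bond. The lost diene conjugation and the lost carbonyl pi bond should cost some of that gain. The forecaster inferred one figure for the barrier and one for the reaction energy.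

How high is the barrier? The setting, unless another is named: electronic energy, ωB97M-V/def2-TZVP//B3LYP-D3(BJ)/def2-SVP, the gas phase, with a barrier measured from the separated molecules. The calculation gives a barrier of 26.5 kcal/mol at ωB97M-V/def2-TZVP//B3LYP-D3(BJ)/def2-SVP in the gas phase, in electronic energy, above the separated molecules. The blind forecast of 25.0 kcal/mol for the barrier in electronic energy above the separated molecules at ωB97M-V/def2-TZVP//B3LYP-D3(BJ)/def2-SVP in the gas phase proved 1.5 kcal/mol too low, which counts as a hit.

What becomes of that barrier in the other kinds of energy? Zero-point energy enters with a barrier of 28.5 kcal/mol at ωB97M-V/def2-TZVP//B3LYP-D3(BJ)/def2-SVP in the gas phase, in electronic energy with zero-point energy, above the separated molecules. At B3LYP-D3(BJ)/def2-SVP in the gas phase, electronic energy with zero-point energy in place of electronic energy raises the barrier, counted from the separated molecules, by 2.0 kcal/mol.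

The enthalpy of activation is the difference in enthalpy between the saddle point and the separated molecules. Here the saddle point stands at a barrier of 27.5 kcal/mol at ωB97M-V/def2-TZVP//B3LYP-D3(BJ)/def2-SVP in the gas phase, in enthalpy, above the separated molecules.

Free energy brings a barrier of 42.3 kcal/mol at ωB97M-V/def2-TZVP//B3LYP-D3(BJ)/def2-SVP in the gas phase, in free energy (harmonic, 1 atm), above the separated molecules. At B3LYP-D3(BJ)/def2-SVP in the gas phase, free energy (harmonic, 1 atm) in place of electronic energy raises the barrier, counted from the separated molecules, by 15.8 kcal/mol. The treatment of the low modes comes next, with a barrier of 42.8 kcal/mol at ωB97M-V/def2-TZVP//B3LYP-D3(BJ)/def2-SVP in the gas phase, in free energy (low modes after Grimme, 1 atm), above the separated molecules. The standard state comes last, with a barrier of 40.4 kcal/mol at ωB97M-V/def2-TZVP//B3LYP-D3(BJ)/def2-SVP in the gas phase, in free energy (harmonic, 1 M), above the separated molecules and a barrier of 40.9 kcal/mol at ωB97M-V/def2-TZVP//B3LYP-D3(BJ)/def2-SVP in the gas phase, in free energy (low modes after Grimme, 1 M), above the separated molecules.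

Where does the step lead? The path has a reaction energy of -17.3 kcal/mol at B3LYP-D3(BJ)/def2-SVP in the gas phase, in electronic energy, between the minima at the two ends of the path. It also has a reaction energy of -18.8 kcal/mol at ωB97M-V/def2-TZVP//B3LYP-D3(BJ)/def2-SVP in the gas phase, in electronic energy, between the minima at the two ends of the path. The two sides show a reaction energy of -26.8 kcal/mol at ωB97M-V/def2-TZVP//B3LYP-D3(BJ)/def2-SVP in the gas phase, in electronic energy, between the separate, relaxed molecules of the two sides. The blind forecast of -20.0 kcal/mol for the reaction energy in electronic energy between the separate, relaxed molecules of the two sides at ωB97M-V/def2-TZVP//B3LYP-D3(BJ)/def2-SVP in the gas phase proved 6.8 kcal/mol too high.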